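The reaction as drawn, `O=[C:4]1[CH2:7][C@@H:5](C(F)(F)F)[O:3]1>>O=[C:4]=[CH2:7].FC(F)(F)[CH:5]=[O:3]`, carries a trifluoromethyl group on C5 and a carbonyl oxygen on C4, and these are the only atoms other than hydrogen that lie outside the ring of the reactant. The step drawn here, read from left to right, is a [2+2] cycloreversion of a beta-lactone to a ketene and a carbonyl compound.

The reactant, `O=[C:4]1[CH2:7][C@@H:5](C(F)(F)F)[O:3]1`, has a four-membered ring made up of C4, C7, C5 and O3. C4 is the carbonyl carbon of the lactone; it is joined in the ring to O3 and to C7, and it bears no hydrogen. C7 is a methylene carbon that lies between C4 and C5 and bears two hydrogens. C5 bears the trifluoromethyl group and one hydrogen, is joined in the ring to C7 and O3, and is the one stereocentre of the molecule. O3 is the ring oxygen, bonded to C5 on one side and to C4 on the other.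

Two bonds of the ring break, and they stand opposite each other in it: C7-C5 and O3-C4. The two remaining ring bonds stay in place and change in order. C7-C4 rises to a double bond, which gives the ketene `O=[C:4]=[CH2:7]`, where C4 carries double bonds to C7 and to its oxygen. C5-O3 rises to a double bond, which gives the carbonyl compound `FC(F)(F)[CH:5]=[O:3]`, where C5 keeps its hydrogen and its trifluoromethyl group and is a stereocentre no longer. The carbon-fluorine bonds take no part in the change.

Both barriers are electronic energies in the gas phase, counted from the reactant at its lowest located minimum, on geometries from B3LYP-D3(BJ)/def2-SVP. The barrier of this step: 57.3 kcal/mol at B3LYP/def2-SVP; 56.9 kcal/mol at B3LYP-D3(BJ)/def2-SVP; the move, -0.4 kcal/mol. For that change the class's median is -0.6 kcal/mol over 161 steps computed alike; eight of ten lie between -1.1 kcal/mol and 0.0 kcal/mol; this step lies inside that span. For a next step of this class computed alike: add the class's median to the barrier at B3LYP/def2-SVP and allow for 0.6 kcal/mol: so near the sum came to the barrier at B3LYP-D3(BJ)/def2-SVP in eight of ten or more of these steps. Held against this step: the sum, 56.7 kcal/mol, lies 0.2 kcal/mol from the barrier at B3LYP-D3(BJ)/def2-SVP, 56.9 kcal/mol: inside the allowance.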